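What happens to the bonds in the step `COC(=O)[C@@:3]12[C@H](C(=O)C(F)(F)F)C[C@@H:1]([CH:4]=[CH:7]1)[O:8][C:6]2=O>>COC(=O)[C:3]1=[CH:7][CH:4]=[CH:1]C[C@H]1C(=O)C(F)(F)F.O=[C:6]=[O:8]`, and what barrier does the calculation assign to it? The step drawn here, read from left to right, is a retro-Diels-Alder loss of carbon dioxide from the bicyclic adduct of a 2-pyrone and an alkene.

The reactant is a bicyclic lactone whose bridgehead carbons are C3 and C1, and three bridges of two atoms each link them. C3 has no hydrogen: it carries the methyl ester group and is bonded to C6, to C7 and to a saturated ring carbon. That ring carbon carries the trifluoromethyl ketone group, so this group stands next to the reacting atom C3. C1 carries one hydrogen and is bonded to O8, to C4 and to a methylene group. The methylene group is the other member of the saturated bridge. The lactone bridge links C3 to C1 by way of C6 and O8, and C6 also bears a carbonyl oxygen. The alkene bridge links C3 to C1 by way of C7 and C4, each of which carries one hydrogen.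

Two bonds break, one at each bridgehead: C3-C6 breaks, and C1-O8 breaks. The lactone bridge is thereby cut away from the bicycle. In the departing fragment, O8-C6 rises to a double bond, and C6 with its two oxygens is carbon dioxide. In the carbon framework, C3-C7 rises to a double bond, C4-C1 rises to a double bond, and C7-C4 drops to a single bond. The ester group, the ketone group and the methylene group have no bond among those that change.

The new organic product is a six-membered carbon ring with a conjugated diene, and C3, now an alkene carbon, bears the ester group.

B3LYP-D3(BJ)/def2-SVP, gas phase, for energies, geometries and harmonic frequencies alike; in this class one molecule passes through the saddle point, and both barriers count from the reactant at its lowest located minimum. The energy that vibrations keep at absolute zero, the zero-point energy, differs between starting point and saddle point: that difference is added. In electronic energy 28.8 kcal/mol, with zero-point energy 26.4 kcal/mol: this reaction's correction comes to -2.4 kcal/mol. 59 reactions counted for the class: a median correction of -2.7 kcal/mol, four in five between -2.8 kcal/mol and -2.5 kcal/mol. A margin of 0.2 kcal/mol around the electronic barrier less 2.7 kcal/mol took in at least four in five of these reactions: keep it for a further reaction. 28.8 kcal/mol less 2.7 kcal/mol leaves 26.1 kcal/mol; computed: 26.4 kcal/mol; the gap, 0.3 kcal/mol, lies outside the margin. With the geometries unchanged, a better level, ωB97M-V/def2-TZVP, gives this step an electronic barrier of 35.8 kcal/mol.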